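Look at the two starting structures, the alkyne `[CH:3]#[C:4]C(C)(C)C(=O)CC` and its partner `C[S:9][OH:6]`. In the alkyne, C3 is the terminal carbon, with one hydrogen of its own. C4 is its triple-bonded neighbour, joined to the carbon that bears two methyl groups and the ketone carbonyl. In the partner, S9 bears a methyl group and O6, and O6 bears H6.

What differs between the paths? The direction in which the partner adds across the triple bond. One way runs like this: `CCC(=O)C(C)(C)[C:4]#[CH:3].C[S:9][OH:6]>>CCC(=O)C(C)(C)[C:4](=[CH2:3])[S@:9](C)=[O:6]`. Sulfur goes to C4 and H6 goes to C3, so C4-S9 forms, C3-H6 forms and O6-H6 breaks. The other way runs like this: `CCC(=O)C(C)(C)[C:4]#[CH:3].C[S:9][OH:6]>>CCC(=O)C(C)(C)/[CH:4]=[CH:3]/[S@:9](C)=[O:6]`. Now sulfur goes to C3 and H6 goes to C4, so C3-S9 forms, C4-H6 forms and O6-H6 breaks. In each drawing, C3-C4 is triple on the left and double on the right, O6-S9 goes from single to double, and all of this happens in the same step. We call the route with sulfur on C4 the sulfur at more substituted carbon path, and the route with sulfur on C3 the sulfur at less substituted carbon path.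

That leaves you three questions. Where do the changing bonds stand at each saddle point? How high is each barrier? And what sets the two transition states apart?

Take the route that brings S9 to C4. The optimised structure has C3-H6 at 1.43 Å and C4-S9 at 2.42 Å and O6-H6 at 1.17 Å at the transition state of the sulfur at more substituted carbon path. Now turn to the route that brings S9 to C3, where the calculation finds C4-H6 at 1.44 Å and C3-S9 at 2.37 Å and O6-H6 at 1.16 Å at the transition state of the sulfur at less substituted carbon path.

Next, the heights. Barriers are counted from the separated molecules; unless something else is named they are given in electronic energy, in the gas phase, at ωB97M-V/def2-TZVP//B3LYP-D3(BJ)/def2-SVP. Set the two routes side by side: going from the sulfur at less substituted carbon path to the sulfur at more substituted carbon path lowers the barrier in electronic energy above the separated molecules at ωB97M-V/def2-TZVP//B3LYP-D3(BJ)/def2-SVP in the gas phase by 3.8 kcal/mol, from 15.4 kcal/mol to 11.6 kcal/mol. On these barriers, the sulfur at more substituted carbon path is favoured over the sulfur at less substituted carbon path, of the paths computed.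

What about the two products? The reaction energy in electronic energy between the separate, relaxed molecules of the two sides at ωB97M-V/def2-TZVP//B3LYP-D3(BJ)/def2-SVP in the gas phase on the sulfur at less substituted carbon path, -30.4 kcal/mol, and that on the sulfur at more substituted carbon path, -29.8 kcal/mol, are about the same.

To judge how far a bond has come, you need a yardstick: the bond orders are of Wiberg's kind, in the IAO basis, at B3LYP-D3(BJ)/def2-SVP. And the geometries of the two saddle points? The two paths are about the same in the O6-H6 distance, the mean share of their change in bond order that the three forming and breaking bonds have made and the synchronicity, all at the transition state. Where does the moving hydrogen stand? At the transition state of the sulfur at more substituted carbon path, O6-H6 and C3-H6 are about equally far along. On the other route, O6-H6 and C4-H6 are about equally far along at the transition state of the sulfur at less substituted carbon path. Where along the path does each saddle point lie? The transition state is central in both paths.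

The calculation has a second pair of barriers for you to set beside the first: the barrier in electronic energy above the separated molecules at B3LYP-D3(BJ)/def2-SVP in the gas phase on the sulfur at more substituted carbon path, 4.8 kcal/mol, is lower than that on the sulfur at less substituted carbon path, 8.6 kcal/mol.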